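`C1C[C:6]([CH3:3])=[C:10]([N-:7][N+:2]#[C:4]C2OCCO2)C1`

Two groups flank the reacting atoms: a methyl group, C3, on the ring carbon C6 of a cyclopentene, and a dioxolane ring, joined through its carbon between the two oxygens, on the nitrile carbon C4. Written out as drawn, the reaction is `C1C[C:6]([CH3:3])=[C:10]([N-:7][N+:2]#[C:4]C2OCCO2)C1>>C1C[C:6](=[CH2:3])/[C:10](=[N:7]\[N:2]=[CH:4]\C2OCCO2)C1`. As drawn, from left to right, this step is a [1,6] shift of hydrogen from a methyl group, cis to the dipole on the far carbon of the vinyl group, to the nitrile carbon of an N-vinyl nitrile imine, giving an azine. This shift is one of two rival steps of this nitrile imine, and this calculation does not show it to beat the other, ring closure to a 4H-pyrazole. In the reactant the five-membered ring holds the double bond C6-C10, and C10 carries N7, which bears a formal negative charge, next to N2, which bears a formal positive charge. C4 starts out bonded to N2 and the dioxolane carbon alone. H3 is one of the three hydrogens on C3. H3-C3 breaks and H3-C4 forms as H3 passes from C3 to C4. C3-C6 rises to a double bond, which leaves the product with a methylene end on the ring. C6-C10 drops to a single bond, and C10-N7 rises to a double bond. N2-C4, drawn triple in the reactant, is drawn double in the product, where C4 carries the former H3. Both formal charges are gone in the product. A barrier is counted from the reactant at its lowest located minimum; the geometries are those optimised in the gas phase, and a solvent model enters by single-point energies on them; one level serves throughout, B3LYP-D3(BJ)/def2-SVP, and the energies are electronic. In the gas phase this step's barrier is 27.0 kcal/mol; in a conductor-like polarizable continuum model of acetonitrile it is 25.7 kcal/mol, and the shift is -1.3 kcal/mol. Among the steps counted for the class, 99 in all, a median shift of -0.7 kcal/mol is found, and a span of -1.1 kcal/mol to -0.3 kcal/mol for eight of ten; this step belongs to those counted and lies below that span. Turning to a further step of this class, the barrier in the gas phase less 0.7 kcal/mol serves as the estimate of the one in the conductor-like model of acetonitrile, the margin being 0.4 kcal/mol (so far does the span reach from its median); no error of a continuum model is in that margin, only the spread of the shift; at 0.4 kcal/mol the margin is over half of the median's 0.7 kcal/mol: the rule says which way the barrier shifts rather than how far. For the step at hand, 27.0 kcal/mol less 0.7 kcal/mol gives 26.3 kcal/mol, while the conductor-like model of acetonitrile gives 25.7 kcal/mol; the gap, 0.6 kcal/mol, lies outside the margin; without the 0.7 kcal/mol of the rule the gap is 1.3 kcal/mol.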